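`C/[C:8]([CH3:3])=[C:6](\c1cccc(Cl)c1)[CH:1]=[O:4]`

The bond to be made is H3-O4 and the bond to be broken is H3-C3, in the reaction as drawn: `C/[C:8]([CH3:3])=[C:6](\c1cccc(Cl)c1)[CH:1]=[O:4]>>C[C:8](=[CH2:3])/[C:6](c1cccc(Cl)c1)=[CH:1]\[OH:4]`. The step drawn here, read from left to right, is a [1,5] sigmatropic shift of hydrogen from a methyl group, cis to the carbonyl group, to the oxygen of an enone or enal, giving a dienol. The reactant is an aldehyde: its carbon C1 carries one hydrogen and is double-bonded to O4. C1 is attached to C6, and C6 is double-bonded to C8. C6 also bears a phenyl ring with a chlorine atom meta to the point of attachment. C8 bears two methyl groups, and one of them is the C3 methyl group, which holds H3. The atoms C3, C8, C6, C1 and O4 form an open chain, with H3 on C3 at one end and O4 at the other. H3 passes from C3 to O4. On the product side, C3-C8 rises to a double bond and C6-C1 rises to a double bond, while C8-C6 drops to a single bond and C1-O4 drops to a single bond. The product is a dienol: C3 is now a methylene end, the diene runs from C3 to C1, and O4 is a hydroxyl oxygen bonded to C1. Electronic energies in the gas phase are used throughout; each reaction energy is taken between the reactant and the product, each at its lowest located minimum; one set of geometries, optimised at B3LYP-D3(BJ)/def2-SVP, serves both levels. From M06-2X/def2-TZVP to ωB97M-V/def2-TZVP this step's reaction energy goes from 5.0 kcal/mol to 6.9 kcal/mol; the shift is +1.9 kcal/mol. Within the class, over 153 counted steps, the shift has a median of +1.8 kcal/mol, eight of ten from +1.5 kcal/mol to +2.0 kcal/mol; among those counted, this step lies inside that span. For a further step of this class, add 1.8 kcal/mol to the value at M06-2X/def2-TZVP, and the result estimates its reaction energy at ωB97M-V/def2-TZVP; the margin is 0.3 kcal/mol (how far the span above reaches from its median); that margin is on the change of level alone. On this step: 5.0 kcal/mol plus 1.8 kcal/mol gives 6.8 kcal/mol, against 6.9 kcal/mol at ωB97M-V/def2-TZVP; 0.1 kcal/mol apart, inside the margin.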